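Given the drawn reaction `c1ccc(S(=O)(N2CCC(N3CCCC[C@@H]3C[C:4]#[CH:3])CC2)=O)cc1.C1CCCC([N:2]=[N+:8]=[N-:5])C1>>C1CN(CCC1N1[C@H](CCCC1)C[c:4]1[cH:3][n:2]([n:8][n:5]1)C1CCCCC1)S(c1ccccc1)(=O)=O`, how high does the barrier lie, and how long are C3-N2 and C4-N5 in the transition state?

On the left, the substrate ends in a terminal alkyne. C3 is the terminal carbon with its hydrogen, and C4 is the internal carbon, joined to a methylene group on a six-membered nitrogen ring. The nitrogen of that ring bears a second six-membered nitrogen ring, and the nitrogen of this second ring carries the phenylsulfonyl group. In the cyclohexyl azide, N2 is bonded to the cyclohexyl ring, N8 is the central nitrogen and N5 the terminal one. The bonds that form are C3-N2 and C4-N5. The product holds a five-membered triazole ring with the cyclohexyl group on one of its nitrogens.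

The drawing shows a cycloaddition of an azide to a terminal alkyne that gives the 1,4-triazole.

The forecaster had the drawings, the changing bonds, the method and the questions, but no number. The forecaster reasoned that a lone alkyl substituent would leave the alkyne unactivated. It thought the sulfonamide and the ring nitrogen too remote to polarise the alkyne much. It argued that the barrier would chiefly be the cost of bending the azide and the alkyne out of linearity. It expected contact between the cyclohexyl ring, the ring framework and the reacting unit to help the transition state slightly. It also expected the branched cyclohexyl group and the substituted alkyne to add a small cost. For the geometry, the forecaster expected the two forming bonds to differ mildly in length. The forecaster reasoned that C3-N2 should run ahead, because C3 was open and N2 would carry substantial orbital density there. It reasoned that C4-N5 should be the longer bond, because C4 was less open and N5 would close later.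

OrbMol v2 (a neural network potential) supplied the energies and coordinates. The potential was trained to match ωB97M-V/def2-TZVPD. Geometries and energies both carry a correction from a small network trained on similar steps at the potential's target DFT level. The zero is the separate molecules, in gas-phase electronic energy. The calculation gives the step a 15.1 kcal/mol barrier. The blind forecast of 18.0 kcal/mol for the barrier lay 2.9 kcal/mol too high. For the overall step, the two sides differ by a -80.1 kcal/mol reaction energy between the separated, relaxed molecules of both sides. The path started from a single initial conformer.

Now the bonds. GFN2-xTB yielded charges and Wiberg bond orders. Within the alkyne unit, the computed saddle point has a C3-C4 bond order of 2.58 in the transition structure. The azide chain there shows an N2-N8 bond order of 1.48 and an N8-N5 bond order of 2.05. The forming bonds carry a C3-N2 bond order of 0.26 and a C4-N5 bond order of 0.27.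

The triazole ring of the product has C3-N2 measuring 1.35 Å at the product end and C4-N5 measuring 1.36 Å in the path's last minimum. The computed saddle point has C3-N2 of length 2.13 Å. The guess of 2.13 Å for C3-N2 proved right to the printed digit. The other forming bond appears as C4-N5 measuring 2.15 Å at the saddle point. The guess of 2.25 Å for C4-N5 came out 0.10 Å too long.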